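I start with what the forecaster had in front of it. The forecaster saw the structures, the bonds that change, the level, the medium and the question. It saw no number from the calculation. I write the step down as drawn, because everything has to be read from there.

`CS(=O)(=O)[C:2]([CH:7]=[CH2:6])=[CH2:3].Fc1cc(F)cc([CH:4]=[O:1])c1>>CS(=O)(=O)[C:2]1=[CH:7][CH2:6][C@@H:4](c2cc(F)cc(F)c2)[O:1][CH2:3]1`

As drawn, from left to right, this step is a hetero-Diels-Alder reaction of a diene with a heterodienophile.

Partner A is `[CH2:6]=[CH:7][C:2](=[CH2:3])S(C)(=O)=O`, which bears C2, C3, C6 and C7, and partner B is `[O:1]=[CH:4]c1cc(F)cc(F)c1`, which bears O1 and C4.

Now I read the drawing. C2 bears the methylsulfonyl group. C3 and C6 are the two ends of the diene. C4 is the aldehyde carbon, and it bears the difluorinated ring. Two bonds form: C6-C4 and C3-O1. I follow the rest of the drawing. C7-C2 rises to a double bond. C6-C7 drops to a single bond. C2-C3 drops to a single bond. C4-O1 drops to a single bond. The product is a six-membered ring, and I walk around it: O1, C3, C2, C7, C6, C4, back to O1.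

That much is free to anyone. Next comes the forecaster's reasoning, and I keep it apart from what I know.

The forecaster reasoned that the sulfonyl group would draw electrons out of the diene. It thought the two ring fluorines would deplete the carbonyl further. The forecaster judged that neither partner would be activated toward the other. It reasoned from that mismatch to a figure for the barrier.

Then the two forming bonds. The forecaster expected them to be quite unequal. It argued that C4 would be the electrophilic end of the carbonyl and that C6 would be the more nucleophilic end of the diene. It expected C6-C4 to run ahead. The forecaster reasoned that oxygen would be a hard, contracted centre. It also thought that C3 would suffer from its place beside the sulfonyl-bearing carbon. The forecaster expected C3-O1 to lag, with a distance to match. It then averaged over the two bonds and judged the transition state to be central.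

That is the whole forecast. I turn to the calculation and take one item at a time.

The level is ωB97M-V/def2-TZVP//B3LYP-D3(BJ)/def2-SVP in the gas phase, the energies are given in electronic energy and a barrier is counted from the separated molecules, unless something else is named.

I begin with the two ends of the step. Closing the ring comes with a -28.2 kcal/mol reaction energy at ωB97M-V/def2-TZVP//B3LYP-D3(BJ)/def2-SVP in the gas phase, in electronic energy, between the separate, relaxed molecules of the two sides.

Next is the climb. The way to the ring passes over a 19.7 kcal/mol barrier at ωB97M-V/def2-TZVP//B3LYP-D3(BJ)/def2-SVP in the gas phase, in electronic energy, above the separated molecules. The blind forecast of 27.0 kcal/mol for the barrier in electronic energy above the separated molecules at ωB97M-V/def2-TZVP//B3LYP-D3(BJ)/def2-SVP in the gas phase lies 7.3 kcal/mol over the calculated value.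

What does the path look like between the two ends? The path has a single stage.

I pause on the frontier orbitals of the separate molecules. Partner A has the HOMO of partner A at -7.4 eV at B3LYP-D3(BJ)/def2-SVP, along with the LUMO of partner A at -1.8 eV at B3LYP-D3(BJ)/def2-SVP. Partner B has the HOMO of partner B at -7.5 eV at B3LYP-D3(BJ)/def2-SVP, along with the LUMO of partner B at -2.4 eV at B3LYP-D3(BJ)/def2-SVP. Pairing them across the two molecules, the gap from the HOMO of partner B to the LUMO of partner A at B3LYP-D3(BJ)/def2-SVP, 5.7 eV, is larger than the gap from the HOMO of partner A to the LUMO of partner B at B3LYP-D3(BJ)/def2-SVP, 5.0 eV.

Now the geometry. The transition state is the endo one, and its reacting atoms form a ring of six. I take the carbon-carbon bond now. The optimised structure has a C6-C4 distance of 2.18 Å at the transition state. The forecast of 2.05 Å for C6-C4 is 0.13 Å shorter than the calculated value and counts as a hit.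

The carbon-oxygen bond comes next. The same structure has a C3-O1 distance of 1.86 Å. The forecast of 2.45 Å for C3-O1 is 0.59 Å longer than the calculated value.

For scale, I look at the finished ring, which has a C6-C4 distance of 1.55 Å at the product end of the path and a C3-O1 distance of 1.42 Å.

Distances alone leave one question open: how far has each bond come? Bond orders are Wiberg bond orders in the IAO basis and charges are IAO charges, at B3LYP-D3(BJ)/def2-SVP.

The forming pair shows C6-C4 with a bond order of 0.39 at the transition state and C3-O1 with a bond order of 0.48. The two old double bonds of the diene show C6-C7 with a bond order of 1.45 and C2-C3 with a bond order of 1.36. The carbonyl shows C4-O1 with a bond order of 1.40, and the middle bond of the diene shows C7-C2 with a bond order of 1.39.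

I put the forming bonds on a common scale. C6-C4 stands at 40% of its change in bond order, and C3-O1 stands at 49% of its change in bond order. The forecast that C6-C4 would run ahead and C3-O1 would lag does not hold. On average the two forming bonds stand at 44% of their change in bond order. The blind forecast that the transition state would be central holds: this is a central transition state.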